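Take the ring of atoms in which the bonds change, and read it from the reaction itself: `C1CO[B:2]([CH2:1][C:7]#[CH:8])O1.FC(F)C[CH:6]=[O:9]>>FC(F)C[C@H:6]([CH:8]=[C:7]=[CH2:1])[O:9][B:2]1OCCO1`. The step drawn here, read from left to right, is a propargylboration of an aldehyde, in which the far end of the triple bond takes the carbonyl carbon over a ring of six. Which atoms make up that ring? You go from B2 to C1, C7, C8, C6 and O9, and O9 closes the ring on B2.

What stands on the left? You have two molecules. The first, `[CH:8]#[C:7][CH2:1][B:2]1OCCO1`, is a cyclic boronic ester: B2 lies in a five-membered ring with two oxygen atoms, and outside that ring it holds a propargyl group through C1, a methylene carbon. C8 is the far end of the triple bond, and it carries a hydrogen. The second, `[O:9]=[CH:6]CC(F)F`, is an aldehyde, with C6 as its carbonyl carbon and O9 as its oxygen. The chain on C6 has two carbons, and the outer one bears two fluorine atoms.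

And on the right? You have one molecule, `[CH2:1]=[C:7]=[CH:8][C@@H:6](CC(F)F)[O:9][B:2]1OCCO1`, a borate ester that carries an allene. Which bonds are new? C8-C6 forms, and B2-O9 forms. Which bond is gone? C1-B2 breaks. O9-C6 drops to a single bond, and C7-C1 rises to a double bond. C8-C7, triple on the left, is double on the right. What has C1 become? It is the methylene end of the allene, with C7 as the central carbon. C6 is now a stereocentre, drawn with one configuration.

A single level serves throughout, B3LYP-D3(BJ)/def2-SVP in the gas phase, for geometries and harmonic frequencies too; each reaction energy is the difference between the separate, relaxed molecules of the two sides: what the product side has, less what the reactant side has; in this class two molecules become one; 298.15 K, every species an ideal gas at 1 atm; the entropy term means minus the temperature times the entropy of the product side less that of the reactant side, so lost entropy shows as a plus. This step's reaction energy is -48.6 kcal/mol in electronic energy and -31.9 kcal/mol in free energy: a correction of +16.7 kcal/mol. By itself the entropy term is +13.8 kcal/mol: of two molecules' translation and rotation only one molecule's is left in the product; zero-point energy and thermal enthalpy account for the other +2.9 kcal/mol of the correction. Class aside, over 30,148 computed steps in which two molecules become one, none larger than 28 non-hydrogen atoms, the corrections centre on a median of +18.1 kcal/mol, with four in five between +16.0 kcal/mol and +19.8 kcal/mol; for a step whose class is not counted, that gives the rule by the count of molecules: electronic reaction energy plus 18.1 kcal/mol, margin 2.1 kcal/mol. That margin comes from the classes counted, most of them cycloadditions, and does not hold for every class: many steps that join two molecules add only about 15 kcal/mol. Within the class, over 48 counted steps, the correction has its median at +16.4 kcal/mol; +14.9 kcal/mol to +17.6 kcal/mol holds four of five; the step told here stands inside that range. With the class known, add 16.4 kcal/mol to a further step's electronic reaction energy to get the one in free energy, with a margin of 1.5 kcal/mol, which is that range's greatest distance from the median and holds at least four in five of the counted corrections; neither margin says how accurate a reaction energy is at this level: each measures the spread of the correction. For this step the count of molecules alone leads to -30.5 kcal/mol, the calculation to -31.9 kcal/mol: a gap of 1.4 kcal/mol, inside the count's margin of 2.1 kcal/mol. The class's rule on this step: -48.6 kcal/mol plus 16.4 kcal/mol gives -32.2 kcal/mol, which lies 0.3 kcal/mol from the computed -31.9 kcal/mol, inside the class's margin of 1.5 kcal/mol; the nearer estimate is the class's.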